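`[CH:4]#[N+:2][CH2-:9].CC(=O)OCC[C:6]#[CH:7]>>CC(=O)OCC[C:6]1=[CH:7][CH2:9][N:2]=[CH:4]1`

`[CH:4]#[N+:2][CH2-:9].c1ccc(CC[C:6]#[CH:7])cc1>>c1ccc(CC[C:6]2=[CH:7][CH2:9][N:2]=[CH:4]2)cc1`

The pair shown is made of two reactions of a single class: from left to right as drawn, a 1,3-dipolar cycloaddition of a nitrile ylide to an alkyne each time.

The same nitrile ylide, `[CH:4]#[N+:2][CH2-:9]`, stands on the left-hand side of both reactions, and each time its partner is a terminal alkyne. The ylide is a chain of three atoms: C4 carries one hydrogen and is triple-bonded to N2, N2 carries the formal plus charge, and C9 is a methylene end with the formal minus charge. In the alkyne, C6 and C7 share the triple bond, C7 carries the hydrogen and C6 carries the side chain. The right-hand side of each reaction is one uncharged molecule with a five-membered ring. Two bonds form, C4-C6 and C9-C7, and they close the ring through C6, C7, C9, N2 and C4. C6-C7 drops to a double bond, and the carbon-nitrogen triple bond of the ylide also stands as a double bond in the ring. The one group that is changed is an acetoxymethyl group in the acetoxymethyl member and a benzyl group in the benzyl member. On both sides it is joined to a methylene carbon that is itself bonded to C6, which places it one carbon away from an atom whose bonds change.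

A reaction energy is, for both members, the difference between the separate, relaxed molecules of the two sides, left-hand side subtracted from right-hand side; the level B3LYP-D3(BJ)/def2-SVP and electronic energy are common to the four reaction energies; reaction energies are ranked with their signs, the more negative being the lower, and not ranked at 1.0 kcal/mol or less apart; structures are not part of the comparison: reactants and products are the gas-phase ones in both media.

The acetoxymethyl member's reaction energy in the gas phase amounts to -92.6 kcal/mol, the benzyl member's to -92.8 kcal/mol: a difference of 0.2 kcal/mol, too close to call.

In a conductor-like polarizable continuum model of acetonitrile the reaction energy of the acetoxymethyl member is -92.3 kcal/mol and that of the benzyl member -91.2 kcal/mol; the difference comes to 1.1 kcal/mol, and the lower value belongs to the acetoxymethyl member.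

Subtracting the acetoxymethyl member's reaction energy from the benzyl member's gives the energy of a formal exchange: the benzyl member's reaction forwards, the acetoxymethyl member's backwards.

Putting the conductor-like model of acetonitrile in place of the gas phase shifts the acetoxymethyl member's reaction energy by +0.3 kcal/mol and the benzyl member's by +1.6 kcal/mol; the difference reads -0.2 kcal/mol in the gas phase and +1.1 kcal/mol in the conductor-like model of acetonitrile and so changes by 1.3 kcal/mol.

From 187 reactions of this class 175 pairs were formed and counted: the median shift of a reaction energy is 1.0 kcal/mol in size, the median change of a difference 0.3 kcal/mol; eight in ten differences change by 0.6 kcal/mol or less; a lower member can be named in the gas phase in 99 pairs: in the conductor-like model of acetonitrile the same member is lower in 87, the other in none, and the call is too close in 12; this pair was itself counted.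

If a further pair from the class is to be judged, carry the difference in the gas phase over unchanged; eight times out of ten the difference in the conductor-like model of acetonitrile lies within 0.6 kcal/mol of that; of the 99 ranked pairs the ranking survives in 87; single reaction energies are shifted at least twice as much, 1.0 kcal/mol against 0.3 kcal/mol in the median; whether the continuum model is right in itself, these counts do not say.

The rule, applied to this pair, misses by 1.3 kcal/mol, outside the 0.6 kcal/mol allowed; no ranking can be given in the gas phase; in the conductor-like model of acetonitrile the acetoxymethyl member is the lower.

How often such an estimate holds was counted on some computed cases of the class; for further cases it may hold less often.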